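`CC(C)(C)[N+:6](=[CH2:2])[O-:9].N#CC[C:3]#[CH:5]`

Two bonds have to be made, C2-C5 and O9-C3, in the step `CC(C)(C)[N+:6](=[CH2:2])[O-:9].N#CC[C:3]#[CH:5]>>CC(C)(C)[N:6]1[CH2:2][CH:5]=[C:3](CC#N)[O:9]1`. The step drawn here, read from left to right, is a 1,3-dipolar cycloaddition of a nitrone to an alkyne.

The nitrone `[CH2:2]=[N+:6]([O-:9])C(C)(C)C` carries a tert-butyl group on N6. N6 bears a formal positive charge and is joined to the methylene carbon C2 by a double bond and to O9 by a single bond; O9 bears a formal negative charge. The alkyne `[CH:5]#[C:3]CC#N` has its triple bond between C3 and C5: C5 is the terminal carbon with one hydrogen, and C3 bears a methylene group that carries the cyano group. On the right stands `CC(C)(C)[N:6]1[CH2:2][CH:5]=[C:3](CC#N)[O:9]1`, a ring of five atoms, N6, C2, C5, C3 and O9 in that sequence, with no formal charges left. The new ring joins the methylene end of the nitrone to the terminal carbon of the alkyne, and the oxygen to the inner alkyne carbon. As drawn, C2-N6 drops to a single bond, and C5-C3 is a double bond on the right where it is a triple bond on the left. No bond is drawn as breaking, and the cyano group and the tert-butyl group stay as they are drawn.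

What the drawing leaves open is how high the path climbs and where its summit lies. In what follows, unless something else is named, barriers are counted from the complex of the two partners and given in electronic energy, in the gas phase, at B3LYP-D3(BJ)/def2-SVP, and charges are IAO charges and bond orders are Wiberg bond orders in the IAO basis. The path runs in one stage. The atoms to watch along it are C2 and C5, and O9 and C3: 24% into the stretch of the path in which the bonds change, the electronic energy at B3LYP-D3(BJ)/def2-SVP in the gas phase stands at 10.9 kcal/mol above the complex of the two partners; C2-C5 is 2.40 Å long (bond order 0.17), O9-C3 is 2.25 Å long (0.16).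

Where does the transition state lie? The transition state is reached at 40% of the stretch of the path in which the bonds change. How high does it stand? The calculation puts the step at a barrier of 13.6 kcal/mol in electronic energy above the complex of the two partners at B3LYP-D3(BJ)/def2-SVP in the gas phase. Beside it stands a barrier of 16.8 kcal/mol in electronic energy above the complex of the two partners at ωB97M-V/def2-TZVP//B3LYP-D3(BJ)/def2-SVP in the gas phase. Does this transition state count as early or late? Early or late is judged here by the bond orders: on average the two forming bonds have come 31% of their way at the transition state (early under 40%, late over 60%), which makes it early; the place on the way, in per cent of the stretch, is a second measure. What do C2-C5 and O9-C3 look like at the summit? 40% into the stretch of the path in which the bonds change, the electronic energy at B3LYP-D3(BJ)/def2-SVP in the gas phase stands at 13.6 kcal/mol above the complex of the two partners; C2-C5 is 2.19 Å long (bond order 0.35), O9-C3 is 2.09 Å long (0.31).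

The atoms to read once more are C2, C5, O9 and C3: 99% into that stretch the energy stands at -35.6 kcal/mol; C2-C5 is 1.56 Å long (bond order 0.98), O9-C3 is 1.43 Å long (0.99). From the point at 99% of that stretch the energy has 8.0 kcal/mol yet to fall to the minimum at the product end of the path. The step carries a -43.6 kcal/mol reaction energy in electronic energy between the minima at the two ends of the path at B3LYP-D3(BJ)/def2-SVP in the gas phase.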